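`Fc1ccc([C:2]#[N+:1][O-:7])cc1.FC(F)(F)[C:4]#[CH:6]`

How high is the barrier when a nitrile oxide adds to an alkyne carrying a trifluoromethyl group, and how much does the group on C2 of the nitrile oxide change it?

That is a good question, and the best place to start is the drawing, before any energy comes in. Take the first of the five cases, written out with its atom labels: `Fc1ccc([C:2]#[N+:1][O-:7])cc1.FC(F)(F)[C:4]#[CH:6]>>Fc1ccc(-[c:2]2[n:1][o:7][c:4](C(F)(F)F)[cH:6]2)cc1`. On the left, C2 is triple-bonded to N1, N1 bears the positive formal charge and O7 bears the negative one. C2 also carries the group that we are going to vary. The partner in all five cases is `[CH:6]#[C:4]C(F)(F)F`: C4 holds the trifluoromethyl group, C6 holds a hydrogen, and a triple bond joins the two. Two bonds form, C2-C6 and O7-C4. At the transition state the reacting atoms C2, N1, O7, C4 and C6 make a ring of five atoms. In the product `Fc1ccc(-[c:2]2[cH:6][c:4](C(F)(F)F)[o:7][n:1]2)cc1` the group on C2 sits next to N1, the trifluoromethyl group on C4 sits next to O7, and C6 with its hydrogen lies between C2 and C4.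

Now for what differs. All of it sits on C2, and you can read it straight off the structures. In the 4-fluorophenyl member, `[O-:7][N+:1]#[C:2]c1ccc(F)cc1`, a phenyl ring is attached to C2 and fluorine sits on the ring carbon opposite the attachment point. In the 2-chlorophenyl member, `[O-:7][N+:1]#[C:2]c1ccccc1Cl`, chlorine sits on the ring carbon right beside the attachment point. The trimethylsilyl member, `C[Si](C)(C)[C:2]#[N+:1][O-:7]`, has no ring at all: silicon is bonded directly to C2 and carries three methyl groups. In the 3-fluorophenyl member, `[O-:7][N+:1]#[C:2]c1cccc(F)c1`, fluorine stands at the meta place of the ring. In the 2-fluorophenyl member, `[O-:7][N+:1]#[C:2]c1ccccc1F`, fluorine takes the ortho place that chlorine held in the other case. That gives two groups as drawn. Four members put a carbon of a halogen-bearing phenyl ring on C2, and one puts silicon there. Among the four, two have the halogen beside the attachment point, and the other two have fluorine at the meta or para place.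

Before the numbers, let me tell you what a forecaster who saw only these structures would say. The forecaster reasoned that the alkyne was strongly electron poor and that the main interaction would be donation from the nitrile oxide into it. It reasoned that anything feeding electron density toward C2 should bring the barrier down, and that anything withdrawing density should push it up. The forecaster also argued that bending at C2 would cost a strongly conjugated group extra. The forecaster expected the trimethylsilyl member to have the lowest barrier, since silicon should donate and there would be no ring to lose conjugation with. The 4-fluorophenyl member was expected to come next, since a para fluorine should give some density back to the ring. The 2-chlorophenyl member was expected in the middle, since chlorine should pull less than fluorine and its ortho twist should weaken a conjugation due to be partly given up anyway, though that second premise is mistaken: the nitrile oxide group is linear, so the reactant has no such twist. The 3-fluorophenyl member should then stand higher, since a meta fluorine would withdraw with nothing returned to the ipso carbon. The forecaster expected the 2-fluorophenyl member to have the highest barrier, since an ortho fluorine should withdraw hardest at the carbon attached to C2 and its lone pairs would point toward the incoming alkyne.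

Now to the calculation, with one convention to keep in mind: the setting, unless another is named: electronic energy, ωB97M-V/def2-TZVP//B3LYP-D3(BJ)/def2-SVP, the gas phase, with a barrier measured from the separated molecules.

The blind forecast that the barriers would rise in the order the trimethylsilyl member, the 4-fluorophenyl member, the 2-chlorophenyl member, the 3-fluorophenyl member and the 2-fluorophenyl member does not hold: in rising order of the barrier in electronic energy above the separated molecules at ωB97M-V/def2-TZVP//B3LYP-D3(BJ)/def2-SVP in the gas phase: the 4-fluorophenyl member, 12.6 kcal/mol, and the 2-fluorophenyl member, 12.7 kcal/mol, and the 3-fluorophenyl member, 12.8 kcal/mol, and the 2-chlorophenyl member, 13.1 kcal/mol, about the same; the trimethylsilyl member, 17.2 kcal/mol.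

Across the five cases that amounts to a range of 4.6 kcal/mol between the lowest and the highest value of the barrier in electronic energy above the separated molecules at ωB97M-V/def2-TZVP//B3LYP-D3(BJ)/def2-SVP in the gas phase in the series. The geometry method's own energies give a range of 4.8 kcal/mol between the lowest and the highest value of the barrier in electronic energy above the separated molecules at B3LYP-D3(BJ)/def2-SVP in the gas phase in the series.

What else differs from one case to the next? Take the reaction energy, one case at a time, and keep the barriers beside it as you read. The addition we drew comes with a reaction energy for the 4-fluorophenyl member of -86.7 kcal/mol in electronic energy between the separate, relaxed molecules of the two sides at ωB97M-V/def2-TZVP//B3LYP-D3(BJ)/def2-SVP in the gas phase. With chlorine on the ring, the calculation has a reaction energy for the 2-chlorophenyl member of -85.8 kcal/mol in electronic energy between the separate, relaxed molecules of the two sides at ωB97M-V/def2-TZVP//B3LYP-D3(BJ)/def2-SVP in the gas phase. Silicon on C2 goes with a reaction energy for the trimethylsilyl member of -71.8 kcal/mol in electronic energy between the separate, relaxed molecules of the two sides at ωB97M-V/def2-TZVP//B3LYP-D3(BJ)/def2-SVP in the gas phase. Moving fluorine to the meta place, we meet a reaction energy for the 3-fluorophenyl member of -86.9 kcal/mol in electronic energy between the separate, relaxed molecules of the two sides at ωB97M-V/def2-TZVP//B3LYP-D3(BJ)/def2-SVP in the gas phase. With fluorine at the ortho place, the value is a reaction energy for the 2-fluorophenyl member of -87.3 kcal/mol in electronic energy between the separate, relaxed molecules of the two sides at ωB97M-V/def2-TZVP//B3LYP-D3(BJ)/def2-SVP in the gas phase.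

Next, look at the geometry of the saddle point, one new bond at a time. For the contact between the two carbons, the optimised structures have a C2-C6 distance of 2.23 Å at the transition state of the 4-fluorophenyl member, a C2-C6 distance of 2.21 Å at the transition state of the 2-chlorophenyl member and a C2-C6 distance of 2.18 Å at the transition state of the trimethylsilyl member. The remaining two cases have a C2-C6 distance of 2.23 Å at the transition state of the 3-fluorophenyl member and a C2-C6 distance of 2.24 Å at the transition state of the 2-fluorophenyl member. On the oxygen side of the ring, in rising order of the length of O7-C4 at the transition state: the trimethylsilyl member, 2.24 Å; the 2-chlorophenyl member, 2.29 Å, and the 2-fluorophenyl member, 2.29 Å, and the 4-fluorophenyl member, 2.29 Å, and the 3-fluorophenyl member, 2.30 Å, about the same.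

Distances are one way of looking at a saddle point, and bond orders are another. One more convention, then: bond orders are Wiberg bond orders in the IAO basis, at B3LYP-D3(BJ)/def2-SVP. With that in hand, how far have the new bonds come? In the case we drew, C2-C6 has covered 21% of the way to its product bond order at the transition state of the 4-fluorophenyl member, and O7-C4 has covered 17% of the way to its product bond order. Moving to the case with silicon on the dipole carbon, C2-C6 has covered 25% of the way to its product bond order at the transition state of the trimethylsilyl member, and O7-C4 has covered 19% of the way to its product bond order. With fluorine at the ortho place, C2-C6 has covered 22% of the way to its product bond order at the transition state of the 2-fluorophenyl member, and O7-C4 has covered 17% of the way to its product bond order.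

The transition state is early in all five members.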